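Look at the drawing with me: `[O-][N+](=O)c1ccc(-n2cc(nn2)-c2ccc(cc2)[C:6](=O)[O-:9])cc1.C(=C)[CH2:3][Br:5]>>c1c(-c2ccc([C:6](=O)[O:9][CH2:3]C=C)cc2)nnn1-c1ccc(cc1)[N+](=O)[O-].[Br-:5]`. What sits on the reacting atoms? In the substrate, O9 is the anionic oxygen of a carboxylate, and its neighbour C6 carries a second oxygen and a benzene ring. That ring is joined to a five-membered ring with three nitrogens, which in turn bears a second benzene ring with a nitro group. In the allyl bromide, C3 is a methylene carbon, bonded to Br5 on one side and to the vinyl group on the other.

Which bonds have to change? O9-C3 forms and C3-Br5 breaks, and bromine leaves as `[Br-]`. In the product, O9 is bonded to both C6 and C3. As drawn, the step is a displacement of halide from an alkyl halide by a carboxylate.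

So you have three questions to ask. How long are the two bonds at the transition state? Which partner gives electrons? How high does the barrier lie?

Take the bond that breaks, with C3-Br5 of length 1.98 Å at the reactant end, and the new bond, with O9-C3 measuring 1.44 Å at the end of the path. Now, how far apart are the atoms at the saddle point? The computed structure has O9-C3 of length 2.08 Å and C3-Br5 at 2.46 Å at the transition state.

A word on the scale for what comes next: GFN2-xTB provided charges and Wiberg bond orders. How much bonding does C3 have to each neighbour at the transition state? You find an O9-C3 bond order of 0.31 in the transition state beside a C3-Br5 bond order of 0.44. And what about the carboxylate carbon? The same structure has a C6-O9 bond order of 1.39.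

Which partner gives electrons, then? The substrate has given up charge at the saddle point, and the allyl bromide has taken up charge at the saddle point.

That leaves the height of the barrier. The origin of both geometries and energies is OrbMol v2, a neural network potential. One note for the energy: barriers start from the complex of both partners, in gas-phase electronic energy, unless noted. For this step the calculation returns a 12.9 kcal/mol barrier. One starting conformer underlies the barrier. The potential aims to copy ωB97M-V/def2-TZVPD.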